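The reaction `O=[C:4]=[CH:1]Cl.C1C[CH:9]=[CH:5]O1>>O=[C:4]1[C@H:1](Cl)[C@H:9]2CCO[C@@H:5]12` joins two small molecules. In `O=[C:4]=[CH:1]Cl` the carbon C4 stands in the middle of a cumulated unit, doubly bonded to oxygen on one side and to C1 on the other, and C1 carries a chlorine and a hydrogen. In `C1C[CH:9]=[CH:5]O1` the double bond C5-C9 is part of a five-membered ring; C5 is attached to the ring oxygen, C9 to a methylene group. The product `O=[C:4]1[C@H:1](Cl)[C@H:9]2CCO[C@@H:5]12` holds a four-membered ring that shares two carbons with the oxygen-containing ring. Two new bonds make that ring: C1-C9 forms, and C4-C5 forms. As drawn, C1-C4 drops to a single bond, and C5-C9 drops to a single bond as well. The chlorine-bearing carbon and the oxygen-bearing carbon both end up next to the carbonyl carbon.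

The forecaster reasoned that the ring oxygen pushes electron density onto C9, so that C9 should be the nucleophilic end of the alkene. It reasoned that C4 is the electrophilic site of the other partner. To the forecaster neither of the given pairings was polarity matched, and the barrier was therefore expected to exceed that of a matched orientation. The forecaster thought that C4 would still be the place where electrons are accepted, so that C4-C5 should shorten while C1-C9 stays long. The transition state was expected to sit midway between the two ends of the path. The forecaster pictured a closure of C1-C9 in a distinct phase of its own, so that the path would run in two stages over one barrier.

Two conventions are needed to follow the path. On energies, barriers are counted from the complex of the two partners; unless something else is named they are given in electronic energy, in the gas phase, at B3LYP-D3(BJ)/def2-SVP. On the bonds, charges are IAO charges and bond orders are Wiberg bond orders in the IAO basis.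

The place to begin is the reactant end, with the two contacts between the partners in view: 3% into the stretch of the path in which the bonds change, the electronic energy at B3LYP-D3(BJ)/def2-SVP in the gas phase stands at 8.7 kcal/mol above the complex of the two partners; C1-C9 is 2.85 Å long (bond order 0.02), C4-C5 is 2.40 Å long (0.09). What to look at next is the top of the profile. The calculation finds a 23.3 kcal/mol barrier in electronic energy above the complex of the two partners at B3LYP-D3(BJ)/def2-SVP in the gas phase, and a single-point evaluation on the same geometries yields a 27.0 kcal/mol barrier in electronic energy above the complex of the two partners at ωB97M-V/def2-TZVP//B3LYP-D3(BJ)/def2-SVP in the gas phase. Regarding the height, the blind forecast of 22.0 kcal/mol for the barrier in electronic energy above the complex of the two partners at B3LYP-D3(BJ)/def2-SVP in the gas phase was 1.3 kcal/mol too low, which counts as a hit. Where along the bond changes does this summit stand? The transition state lies at 40% of the stretch of the path in which the bonds change. The blind forecast that the transition state would be central holds: judged by how far the bond changes have come, the transition state is central.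

Beyond the summit the same two contacts are worth a second reading: 50% into the stretch of the path in which the bonds change, the electronic energy at B3LYP-D3(BJ)/def2-SVP in the gas phase stands at 22.2 kcal/mol above the complex of the two partners; C1-C9 is 2.49 Å long (bond order 0.41), C4-C5 is 1.62 Å long (0.75). As to the sequence, the blind forecast that C4-C5 would change before C1-C9 along the path holds: along the path C1-C9 lags behind C4-C5. On the shape of the whole profile, the forecast that the path would run in two stages does not hold: the path has a single stage.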